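Let us put the step on the board: `C/[N+:6]([CH2-:4])=[CH:2]/[C:8](C)=O.C[C:7](CO)=[CH2:3]>>C[N:6]1[CH2:4][C@:7](C)(CO)[CH2:3][C@H:2]1[C:8](C)=O`. The forecaster thought that the double bond C3-C7 carried no activating group. It reasoned that a filled orbital of the other molecule would have to meet the empty orbital of this alkene, and it expected a poor energetic match.

The step drawn here, read from left to right, is a 1,3-dipolar cycloaddition of an azomethine ylide to an alkene. Partner A is `[CH2-:4]/[N+:6](C)=[CH:2]\[C:8](C)=O`, which bears C2, C4, N6 and C8, and partner B is `[CH2:3]=[C:7](C)CO`, which bears C3 and C7.

Now we read what the drawing gives us. C2 carries the acetyl group, C4 is a bare methylene end, and N6 carries a methyl group. C3 is the methylene end of the alkene, and C7 carries a methyl and a hydroxymethyl group. C2-C3 forms and C4-C7 forms. The drawn product holds a five-membered ring with one nitrogen in it.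

The forecaster reasoned that the barrier should be set largely by the reorganisation of the dipole. The forecaster argued that C3 would be open to approach by C2. It reasoned that the substituents on C7 should hold C4 further off. The forecaster concluded that C2-C3 should be the shorter forming bond and that C4-C7 should be the longer one. The forecaster reasoned that two sigma bonds would replace pi bonds and that the step should release much energy. That should pull the transition state toward the reactants, yet the forecaster judged both forming distances clearly shortened. The forecaster concluded that the transition state would be central.

We turn to the saddle point that the calculation locates, and we take the new bonds one at a time. We begin at the methylene end of partner B. The optimised structure has C2-C3 measuring 2.45 Å at the transition state, and the path ends with C2-C3 measuring 1.56 Å at the product end of the path. The blind forecast of 2.20 Å for C2-C3 at the transition state turned out 0.25 Å too short.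

The other new bond runs to the carbon with the methyl and hydroxymethyl groups. There the calculation has C4-C7 measuring 2.21 Å, and the path ends with C4-C7 measuring 1.57 Å at the product end of the path. The blind forecast of 2.45 Å for C4-C7 at the transition state turned out 0.24 Å too long.

Distances are one ruler, and we want a second one. For that we take bond orders: the bond orders are of Wiberg's kind, in the IAO basis and the charges are IAO charges, at B3LYP-D3(BJ)/def2-SVP. The saddle point carries C2-C3 with a bond order of 0.26 at the transition state and C4-C7 with a bond order of 0.37. Turn now to bonds that are already there in the drawing. At the saddle point we find C3-C7 with a bond order of 1.52, C2-C8 with a bond order of 1.15 and C4-N6 with a bond order of 1.33.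

How far along the path does that place us? C2-C3 has covered 27% of the way to its product bond order, and C4-C7 has covered 38% of the way to its product bond order. On average the two forming bonds stand at 32% of their change in bond order. The calculation also assigns a synchronicity of 0.82 at the transition state. Along the path the bonds change in one stage. The blind forecast that the transition state would be central does not hold: the transition state is early.

How much charge has crossed between the partners at this point? Partner A has given up 0.07 e of charge at the transition state, and partner B has taken up 0.07 e of charge at the transition state.

That leaves the energies, and for these we need a convention: unless something else is named, barriers are counted from the complex of the two partners and given in electronic energy, in the gas phase, at ωB97M-V/def2-TZVP//B3LYP-D3(BJ)/def2-SVP. Across the whole path the calculation has a reaction energy of -43.4 kcal/mol at ωB97M-V/def2-TZVP//B3LYP-D3(BJ)/def2-SVP in the gas phase, in electronic energy, between the minima at the two ends of the path. For the height of the saddle point we line up the functionals on the board. One set of structures, the saddle point and the minima on both sides as optimised at B3LYP-D3(BJ)/def2-SVP, gives a barrier in electronic energy above the complex of the two partners in the gas phase of 11.2 kcal/mol at B3LYP-D3(BJ)/def2-SVP, 14.2 kcal/mol at M06-2X/def2-TZVP, 11.1 kcal/mol at PBE0-D3(BJ)/def2-TZVP, 15.5 kcal/mol at ωB97X-D/def2-TZVP and 13.7 kcal/mol at ωB97M-V/def2-TZVP. The blind forecast of 14.0 kcal/mol for the barrier in electronic energy above the complex of the two partners at ωB97M-V/def2-TZVP//B3LYP-D3(BJ)/def2-SVP in the gas phase turned out 0.3 kcal/mol too high, which counts as a hit.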